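What the forecaster could see: the structures, the bonds that change, the level, the medium and the question asked. What it could not see: any number from the calculation. The step as drawn is `O=[S@:7]1[CH2:9][CH:5]=[CH:3][C@H:1](c2ccc(Cl)cc2)[O:4]1>>O=[S:7]=[O:4].Clc1ccc(/[CH:1]=[CH:3]\[CH:5]=[CH2:9])cc1`. As drawn, from left to right, this step is a retro-hetero-Diels-Alder loss of sulfur dioxide from a sultine to a diene.

Reading the structure first. The ring has six atoms: S7 carries the exocyclic oxygen and is bonded to O4 and to the methylene carbon C9, C9 is joined to C5, C5 is double-bonded to C3, and C3 is joined to C1. C1 carries the chloroaryl group and closes the ring through O4. Two bonds break, C9-S7 and C1-O4. Going to the products, C5-C3 drops to a single bond, C9-C5 and C3-C1 each rise to a double bond, and O4-S7 rises to a double bond.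

Now the forecaster's line of thought. The forecaster reasoned that the chloroaryl group on C1 should stabilize any partial positive or radical character there as C1-O4 loosens. It reasoned that the large, polarizable sulfur would let C9-S7 stretch further in absolute length than C1-O4. The forecaster pictured a central transition state, about midway between reactant and products. For the energy, the forecaster reasoned that the leaving fragment would be an exceptionally stable small molecule and that the diene would gain conjugation with the aryl ring. It concluded that these two points should keep the electronic barrier in check.

Now the calculation, geometry before energy. At the sulfur end of the ring, the optimised structures have C9-S7 at 1.85 Å at the reactant end of the path and C9-S7 at 2.22 Å at the transition state. The forecast of 2.45 Å for C9-S7 is 0.23 Å longer than the calculated value. At the oxygen end, the computed structures have C1-O4 at 1.44 Å at the reactant end of the path and C1-O4 at 2.01 Å at the transition state. The forecast of 2.15 Å for C1-O4 is 0.14 Å longer than the calculated value and counts as a hit.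

The reacting atoms form a ring of six atoms at the transition state, endo in shape. The path has a single stage, and the saddle point carries a single imaginary frequency of 347i cm-1. Within that mode, C9-S7 makes up 32% of the stretching of the two breaking bonds in the imaginary mode. The other share is this: C1-O4 makes up 68% of the stretching of the two breaking bonds in the imaginary mode.

Bonding next. By bond order is meant the Wiberg bond order in the IAO basis, by charge the IAO charge, at B3LYP-D3(BJ)/def2-SVP. The two breaking bonds stand at a C9-S7 bond order of 0.44 at the transition state and a C1-O4 bond order of 0.36. Around the carbon chain the structure shows a C9-C5 bond order of 1.33, a C3-C1 bond order of 1.34 and a C5-C3 bond order of 1.50. Inside the leaving fragment there is an O4-S7 bond order of 1.09. For the atoms of that fragment, the charges start from O4 with a charge of -0.57 e at the reactant end of the path and S7 with a charge of 1.25 e. Moving along the path brings O4 with a charge of -0.71 e at the transition state and S7 with a charge of 1.28 e.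

How far has each breaking bond come? C9-S7 has made 50% of its change in bond order, and C1-O4 has made 62% of its change in bond order. The two breaking bonds have made 56% of their change in bond order on average. The blind forecast that the transition state would be central holds: the transition state is central.

Last come the energies. The level is ωB97M-V/def2-TZVP//B3LYP-D3(BJ)/def2-SVP in the gas phase and the energies are given in electronic energy, unless something else is named; a barrier is counted from the minimum at the reactant end of the path. The balance of the whole step comes to a reaction energy of 6.9 kcal/mol in electronic energy between the minima at the two ends of the path at ωB97M-V/def2-TZVP//B3LYP-D3(BJ)/def2-SVP in the gas phase. A check on the medium, polar one first: going from the gas phase to the SMD (solvation model based on density) continuum model of acetonitrile at B3LYP-D3(BJ)/def2-SVP, in electronic energy, moves the barrier, counted from the reactant at its lowest located minimum, by 0.6 kcal/mol, which counts as about the same. The same check with the nonpolar one: going from the gas phase to the SMD (solvation model based on density) continuum model of toluene at B3LYP-D3(BJ)/def2-SVP, in electronic energy, moves the barrier, counted from the reactant at its lowest located minimum, by 0.3 kcal/mol, which counts as about the same. Then the climb itself, method by method: keeping the structures of the saddle point and of the minima on both sides as B3LYP-D3(BJ)/def2-SVP gave them, the barrier in electronic energy above the minimum at the reactant end of the path in the gas phase is 20.0 kcal/mol at B3LYP-D3(BJ)/def2-SVP, 20.7 kcal/mol at B3LYP/6-31G(d), 18.7 kcal/mol at B3LYP-D3(BJ)/6-31G(d), 27.7 kcal/mol at M06-2X/6-311+G(d,p) and 25.8 kcal/mol at ωB97M-V/def2-TZVP. The blind forecast of 28.0 kcal/mol for the barrier in electronic energy above the minimum at the reactant end of the path at ωB97M-V/def2-TZVP//B3LYP-D3(BJ)/def2-SVP in the gas phase lies 2.2 kcal/mol over the calculated value.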